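Look at the two molecules as drawn before anything else. The diene is `C=CC(=C)F`, with labels `F[C:4]([CH:9]=[CH2:3])=[CH2:2]`. A fluorine sits on the inner carbon C4, and the methylene ends C2 and C3 carry only hydrogen. Its partner is the aldehyde `[O:1]=[CH:6]C1CC1`, where a cyclopropyl ring hangs on the carbonyl carbon C6 and O1 is the carbonyl oxygen.

Which bonds must change? C2-C6 forms and C3-O1 forms. C2-C4 drops to a single bond, C9-C3 drops to a single bond, C6-O1 drops to a single bond, and C4-C9 rises to a double bond. The product is `FC1=CCO[C@H](C2CC2)C1`, a ring with one oxygen in it. At the transition state the reacting atoms form a ring of six, in the endo shape.

How high would you place the climb from the drawings alone? The forecaster reasoned that an aldehyde with only a cyclopropyl group would be a reluctant dienophile. It thought that the fluorine on the inner carbon should change the barrier only slightly. With no catalyst at hand, the forecaster expected a barrier at the high end for thermal reactions of this type. For the reaction energy, the forecaster argued that the carbonyl pi bond would be costly to give up, and it reasoned that the new single bonds would repay this less generously than in an all-carbon case. The forecaster concluded that the step should release a moderate amount of energy.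

Now you need a convention: unless something else is named, an energy here is an electronic energy at ωB97M-V/def2-TZVP on geometries from B3LYP-D3(BJ)/def2-SVP in the gas phase, and a barrier is counted from the separated molecules. For this saddle point the calculation finds a barrier of 27.0 kcal/mol in electronic energy above the separated molecules at ωB97M-V/def2-TZVP//B3LYP-D3(BJ)/def2-SVP in the gas phase. On the height of the climb, the blind forecast of 27.0 kcal/mol for the barrier in electronic energy above the separated molecules at ωB97M-V/def2-TZVP//B3LYP-D3(BJ)/def2-SVP in the gas phase is exactly the calculated value and counts as a hit. The energy of the ring closure comes out as a -24.5 kcal/mol reaction energy in electronic energy between the separate, relaxed molecules of the two sides at ωB97M-V/def2-TZVP//B3LYP-D3(BJ)/def2-SVP in the gas phase. The blind forecast of -17.0 kcal/mol for the reaction energy in electronic energy between the separate, relaxed molecules of the two sides at ωB97M-V/def2-TZVP//B3LYP-D3(BJ)/def2-SVP in the gas phase lies 7.5 kcal/mol over the calculated value.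

From where else can you count? The two partners form a complex, and from it you get a barrier of 29.5 kcal/mol in electronic energy above the complex of the two partners at ωB97M-V/def2-TZVP//B3LYP-D3(BJ)/def2-SVP in the gas phase. At the level of the geometries, counted from the complex of the two partners the barrier in electronic energy at B3LYP-D3(BJ)/def2-SVP in the gas phase is 3.6 kcal/mol higher than counted from the separated molecules. Keep basis-set superposition in mind: with a double-zeta basis, partners that sit close use each other's basis functions, so the complex and the saddle point both come out a few kcal/mol too low relative to the separated molecules.

What do other levels say on the same geometries? Side by side, on the geometries optimised at B3LYP-D3(BJ)/def2-SVP, the saddle point's and those of the minima on both sides, the barrier in electronic energy above the separated molecules in the gas phase comes to 22.6 kcal/mol at B3LYP-D3(BJ)/def2-SVP, 26.5 kcal/mol at M06-2X/6-311+G(d,p), 26.9 kcal/mol at ωB97X-D/6-311+G(d,p) and 27.0 kcal/mol at ωB97M-V/def2-TZVP. For the first change of level, in electronic energy in the gas phase, the change from B3LYP-D3(BJ)/def2-SVP to M06-2X/6-311+G(d,p)//B3LYP-D3(BJ)/def2-SVP raises the barrier, counted from the separated molecules, by 3.9 kcal/mol. For the next one, in electronic energy in the gas phase, the change from B3LYP-D3(BJ)/def2-SVP to ωB97X-D/6-311+G(d,p)//B3LYP-D3(BJ)/def2-SVP raises the barrier, counted from the separated molecules, by 4.3 kcal/mol.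

And a solvent model? With toluene, going from the gas phase to the SMD (solvation model based on density) continuum model of toluene at B3LYP-D3(BJ)/def2-SVP, in electronic energy, moves the barrier, counted from the separated molecules, by 0.3 kcal/mol, which counts as about the same. With acetonitrile, going from the gas phase to the SMD (solvation model based on density) continuum model of acetonitrile at B3LYP-D3(BJ)/def2-SVP, in electronic energy, moves the barrier, counted from the separated molecules, by 0.2 kcal/mol, which counts as about the same.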